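Which groups sit at the reacting atoms of `CCC[S@@:2](=O)CC.C[C:7](=[O:5])[O:3][OH:4]>>CCC[S@@:2](=O)(CC)=[O:4].C[C:7]([OH:5])=[O:3]`? In the sulfoxide `CCC[S@@:2](=O)CC`, S2 bears a propyl group and an ethyl group, each joined through a methylene carbon, and one doubly bonded oxygen. In the peracid `C[C:7](=[O:5])[O:3][OH:4]`, C7 bears a methyl group, the doubly bonded O5 and the singly bonded O3; O3 is joined to O4, and O4 carries H4.

As drawn, from left to right, this step is an oxidation of a sulfoxide to a sulfone by a peracid. The barrier is computed for the neutral sulfoxide and the neutral peracid in the gas phase, so it gives no rate, and this step alone does not show how a sulfoxide compares with its sulfide.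

Which oxygen of the peracid reaches sulfur? It is O4, the end of the peroxide link, and both of its bonds in the peracid go: O4-O3 breaks and O4-H4 breaks.

What is new on each side? S2-O4 forms, and S2 bears two doubly bonded oxygens in the sulfone `CCC[S:2](=O)(=[O:4])CC`. On the other side H4-O5 forms, O3-C7 rises to a double bond and C7-O5 drops to a single bond, which gives the carboxylic acid `CC(=O)O`.

Geometries from B3LYP-D3(BJ)/def2-SVP; on them electronic energies in the gas phase, barriers from the separated molecules. 4.1 kcal/mol at B3LYP-D3(BJ)/def2-SVP, 16.1 kcal/mol at ωB97M-V/def2-TZVP: this step's barrier moves by +12.0 kcal/mol between the two. Of its class 44 steps are computed alike: for them that move has a median of +11.9 kcal/mol, and eight of ten lie between +11.0 kcal/mol and +13.0 kcal/mol: this step lies inside that span. The rule to carry over to a next step of this class computed alike: barrier at B3LYP-D3(BJ)/def2-SVP plus the class's median gives the barrier at ωB97M-V/def2-TZVP, within 1.1 kcal/mol for eight of ten or more of the steps counted. Left as it stands, this step's 4.1 kcal/mol at B3LYP-D3(BJ)/def2-SVP lies 12.0 kcal/mol from its barrier at ωB97M-V/def2-TZVP; adding the median gives 16.0 kcal/mol and leaves 0.1 kcal/mol: within the allowance. This step is not among the 44 steps counted.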